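Which bonds have to be made and broken when `C[N-:4][N+:7]#[C:5]C(F)(F)F.CO/[CH:3]=[CH:9]/C>>CO[C@@H:3]1[N:4](C)[N:7]=[C:5](C(F)(F)F)[C@H:9]1C` runs from left to right, and how high is the barrier?

As drawn, from left to right, this step is a 1,3-dipolar cycloaddition of a nitrile imine to an alkene.

Two bonds have to be made, C5-C9 and N4-C3, and as drawn no bond has to be broken outright. Start with the left-hand molecule, `C[N-:4][N+:7]#[C:5]C(F)(F)F`. It is a short chain: a methyl group on N4, which carries the formal negative charge; then N7, which carries the formal positive charge; then a triple bond from N7 to C5; and on C5 a trifluoromethyl group. The ends of the reacting chain are N4 and C5, with N7 in the middle. The right-hand molecule, `C/[CH:9]=[CH:3]/OC`, has a carbon-carbon double bond between C3 and C9, with the methoxy group and the methyl group drawn trans across it. C3 carries the methoxy group and one hydrogen; C9 carries the methyl group and one hydrogen.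

Each end of the chain takes one alkene carbon: N4 bonds to C3, the carbon with the methoxy group, and C5 bonds to C9, the carbon with the methyl group. C9-C3 drops to a single bond, and C5-N7 drops to a double bond. N4 and N7 are joined by a single bond on both sides of the arrow. At the saddle point the reacting atoms form a ring of five atoms.

What is new in `CO[C@H:3]1[C@H:9](C)[C:5](C(F)(F)F)=[N:7][N:4]1C` is a neutral ring of five atoms, closed by the two new bonds, with C5 double-bonded to N7. C3 and C9 are now stereocentres.

Counted from the complex of the two partners: electronic energies, gas phase, geometries from B3LYP-D3(BJ)/def2-SVP throughout. The two molecules first bind to a complex that lies 7.3 kcal/mol below them at B3LYP-D3(BJ)/def2-SVP; from the separated molecules the saddle point stands at 0.2 kcal/mol: the barriers here count from the complex, where the climb starts. One caution: in a basis of this size each partner borrows the other's basis functions once the two are close, which lowers the complex and the transition state by a few kcal/mol against the separated molecules (basis-set superposition). From B3LYP-D3(BJ)/def2-SVP to ωB97M-V/def2-TZVP this step's barrier goes from 7.5 kcal/mol to 11.1 kcal/mol: by +3.6 kcal/mol. Of its class 285 steps are computed alike: for them that move has a median of +1.8 kcal/mol, and eight of ten lie between +0.5 kcal/mol and +3.1 kcal/mol: this step lies over the upper end of that span. In eight of ten or more of these steps the class's median, added to the barrier at B3LYP-D3(BJ)/def2-SVP, gave the barrier at ωB97M-V/def2-TZVP to within 1.3 kcal/mol: on a next step of the class computed alike allow for that much. On this step itself 7.5 kcal/mol with the median added gives 9.3 kcal/mol, 1.8 kcal/mol from the 11.1 kcal/mol at ωB97M-V/def2-TZVP: outside that allowance; taken as it is, the barrier at B3LYP-D3(BJ)/def2-SVP misses that at ωB97M-V/def2-TZVP by 3.6 kcal/mol; this step is one of the 285 steps counted.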